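The forecaster could see the two drawn structures, the bonds that change, the method and the medium. It could see no geometry of the saddle point and no energy.

The reactant is `[H]/N=[C:8](/[N:6]=[C:3]=C)[C:1](=O)O` and the product is `C=[C:3]([N:6]=[C:8]=N)[C:1](=O)O`. In the reactant the carboxyl carbon C1 is bonded to C8, which also bears an imine nitrogen and N6. N6 is double-bonded to C3, and C3 is double-bonded to a terminal methylene carbon. In the product C1 is bonded to C3. So C1-C8 breaks and C1-C3 forms. The four reacting atoms C1, C8, N6 and C3 make up a ring of four at the transition state.

The forecaster reasoned that a carbon group shifting within a four-membered ring should be costly, since the migrating carbon could not overlap well with both of its partners at once. It thought that a carboxyl carbon would be more forgiving than an alkyl carbon, because the carbonyl could take up some charge while C1 is partly bonded to two centres. It also expected C3 to accept the incoming bond readily. The forecaster judged that the product should lie below the reactant, and that this would bring the barrier down somewhat. Weighing these points, it guessed a barrier that would be reachable for a shift of this kind. On geometry, the forecaster pictured both changing bonds as stretched and close to each other in length, and it guessed that C1-C8 would be slightly the shorter of the two. It expected C1 to sit near the middle between its two partners, and it called the transition state central.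

Now the geometry from the calculation. The saddle point shows 2.00 Å for C1-C8 and 1.97 Å for C1-C3 at the transition state. A word on the bookkeeping: the bond orders are of Wiberg's kind, in the IAO basis and the charges are IAO charges, at B3LYP-D3(BJ)/def2-SVP on the data set's geometries. The calculation gives C1-C8 with a bond order of 0.37 at the transition state and C1-C3 with a bond order of 0.41. On how far each has come: C1-C8 stands at 59% of its change in bond order, and C1-C3 stands at 44% of its change in bond order. For the pair, the two forming and breaking bonds have made 51% of their change in bond order on average. Within the ring the calculation also gives C3-N6 with a bond order of 1.50 and N6-C8 with a bond order of 1.31. The three ring carbons carry positive charge: the calculation gives C1 with a charge of 0.36 e, C3 with a charge of 0.23 e and C8 with a charge of 0.31 e.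

What does the shift cost? A convention comes before the energies: unless something else is named, an energy here is an electronic energy at B3LYP-D3/TZVP in the gas phase, and a barrier is counted from the reactant as the data set optimised it on its own. The RGD1 data set reports no path followed from this saddle point at a DFT level; it assigned the saddle point to this reaction with a trained classifier; the energies, at B3LYP-D3/TZVP, are the set's own, and the bond orders and charges are ours, at B3LYP-D3(BJ)/def2-SVP on the set's geometries. The data set lists this step in the opposite direction: the side told here as the reactant is the one that it lists as the product, and the barrier told here is counted from the data set's own energies of the saddle point and of that side. The calculation gives a barrier in electronic energy at B3LYP-D3/TZVP in the gas phase (above the reactant as the data set optimised it on its own) that comes to 69.9 kcal/mol. For the two sides it gives a reaction energy of -17.6 kcal/mol in electronic energy at B3LYP-D3/TZVP in the gas phase (between the molecules of the two sides, each as the data set optimised it on its own). The way back has a reverse barrier of 87.4 kcal/mol in electronic energy at B3LYP-D3/TZVP in the gas phase (above the product as the data set optimised it on its own).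

That leaves the verdicts, item by item. On the breaking bond: the blind forecast of 2.00 Å for C1-C8 at the transition state came out exactly right, which counts as a hit. On the forming bond: the forecast of 2.10 Å for C1-C3 came out 0.13 Å too long, which counts as a hit. On the look of the transition state: the blind forecast that the transition state would be central holds: the saddle point is central. On the barrier: the blind forecast of 38.0 kcal/mol for the barrier in electronic energy at B3LYP-D3/TZVP in the gas phase (above the reactant as the data set optimised it on its own) came out 31.9 kcal/mol too low.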